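`C[Se:7]C1CC1.C1CC1[C:5](=[O:9])[O:6][OH:8]`

Look at what sits on the reacting atoms. Se7 carries a methyl group and a cyclopropyl group, and no oxygen is attached to it yet. In the peracid, the terminal oxygen O8 holds H8 and is bonded to O6. O6 in turn sits on the carbonyl carbon C5, whose carbonyl oxygen is O9 and whose other substituent is a cyclopropyl group. Here is the step as drawn: `C[Se:7]C1CC1.C1CC1[C:5](=[O:9])[O:6][OH:8]>>C[Se@:7](C1CC1)=[O:8].C1CC1[C:5]([OH:9])=[O:6]`. The step drawn here, read from left to right, is an oxidation of a selenide to the selenoxide by a peracid.

What must change? Read it off the two sides. Se7-O8 forms and H8-O9 forms, while O8-H8 and O8-O6 break. On the acid side, O6-C5 rises to a double bond and C5-O9 drops to a single bond. So O8 passes to selenium and H8 passes to O9.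

Now for the question of this lecture. How high is the saddle point of this step? And when somebody quotes you "the barrier", which kind of energy do they mean, and how far does the figure move from one kind to the next?

You need a convention before any figure: unless the sentence names something else, read every energy as electronic energy at ωB97M-V/def2-TZVP on geometries from B3LYP-D3(BJ)/def2-SVP in the gas phase and every barrier as measured from the separated molecules. This saddle point has an 11.3 kcal/mol barrier at ωB97M-V/def2-TZVP//B3LYP-D3(BJ)/def2-SVP in the gas phase, in electronic energy, above the separated molecules.

What happens once the vibrations receive their zero-point energy? The step then has an 11.2 kcal/mol barrier at ωB97M-V/def2-TZVP//B3LYP-D3(BJ)/def2-SVP in the gas phase, in electronic energy with zero-point energy, above the separated molecules. And enthalpy? Here you meet an 11.3 kcal/mol barrier at ωB97M-V/def2-TZVP//B3LYP-D3(BJ)/def2-SVP in the gas phase, in enthalpy, above the separated molecules.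

Next comes free energy, and you take the harmonic treatment of every vibration to begin with. The calculation arrives at a 23.0 kcal/mol barrier at ωB97M-V/def2-TZVP//B3LYP-D3(BJ)/def2-SVP in the gas phase, in free energy (harmonic, 1 atm), above the separated molecules.

What about the soft vibrations? The treatment of low modes after Grimme gives each vibration an entropy between that of a harmonic oscillator and that of a free rotor, closer to the rotor the softer the vibration is, while zero-point energy and enthalpy stay harmonic. The saddle point then shows a 24.2 kcal/mol barrier at ωB97M-V/def2-TZVP//B3LYP-D3(BJ)/def2-SVP in the gas phase, in free energy (low modes after Grimme, 1 atm), above the separated molecules.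

One switch remains, the standard state. What do you get on the molar scale? The harmonic route gives a 21.1 kcal/mol barrier at ωB97M-V/def2-TZVP//B3LYP-D3(BJ)/def2-SVP in the gas phase, in free energy (harmonic, 1 M), above the separated molecules. The route with treated low modes gives a 22.3 kcal/mol barrier at ωB97M-V/def2-TZVP//B3LYP-D3(BJ)/def2-SVP in the gas phase, in free energy (low modes after Grimme, 1 M), above the separated molecules.

And where does the step lead? The step has a reaction energy of -41.7 kcal/mol at ωB97M-V/def2-TZVP//B3LYP-D3(BJ)/def2-SVP in the gas phase, in electronic energy, between the minima at the two ends of the path. The path also has a reaction energy of -39.0 kcal/mol at B3LYP-D3(BJ)/def2-SVP in the gas phase, in electronic energy, between the minima at the two ends of the path.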